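Which bonds have to be made and broken when `C[N+:5](C)([CH2:3][C:8](C(F)F)=[CH2:1])[O-:7]>>C[N:5](C)[O:7][CH2:1][C:8](C(F)F)=[CH2:3]` is read from left to right?

C1-O7 has to be made and C3-N5 has to be broken. As drawn, from left to right, this step is a [2,3]-Meisenheimer rearrangement of an allylic amine oxide. Start with the reactant. N5 carries two methyl groups, the oxygen O7 and the methylene carbon C3. N5 has a positive formal charge, and O7 has a negative one. C3 is joined to C8, and C8 bears a difluoromethyl group. A double bond joins C8 to the methylene end C1, which has no bond to N5 or O7 in the reactant. Now read the product. O7 stands between N5 and C1, and N5 has lost its bond to C3. Neither N5 nor O7 carries a formal charge in this molecule. In the carbon chain, C1-C8 drops to a single bond, and C8-C3 rises to a double bond. C3 is the methylene end of the product, and C1 is the carbon that bears O7.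

A barrier is counted from the reactant at its lowest located minimum; nothing was optimised in a solvent model: the gas-phase geometries are kept, and the energy in such a model is computed on them as they are; all barriers rest on electronic energies from B3LYP-D3(BJ)/def2-SVP. This step has a barrier of 12.3 kcal/mol in the gas phase and one of 14.7 kcal/mol in a conductor-like polarizable continuum model of toluene; that makes a shift of +2.4 kcal/mol. Across the 91 steps counted in this class, the barrier shifts by a median of +2.4 kcal/mol, in eight of ten steps by +1.1 kcal/mol to +3.1 kcal/mol; this step is one of the counted; it lies within that span. For a further step that belongs to this class, the estimate of the barrier in the conductor-like model of toluene is the value in the gas phase plus 2.4 kcal/mol, the margin being 1.3 kcal/mol (so far does the span reach from its median); the margin is on the shift alone, not on how true the continuum model is; more than half of the median shift is margin here (1.3 kcal/mol of 2.4 kcal/mol): the direction carries to a further step, the size much less so. For the step at hand, 12.3 kcal/mol plus 2.4 kcal/mol gives 14.7 kcal/mol, the very value computed in the conductor-like model of toluene, to the tenth; the barrier in the gas phase, left as it is, lies 2.4 kcal/mol from the value computed in the conductor-like model of toluene. On the same geometries the more reliable ωB97M-V/def2-TZVP gives this step a gas-phase barrier of 22.2 kcal/mol.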